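`C[S:6]Cc1ccc(Cl)cc1.C[CH2:3][Br:5]`

Working through this for later: S6-C3 forms and C3-Br5 breaks, and the list of changing bonds stops at those two. The reaction as drawn: `C[S:6]Cc1ccc(Cl)cc1.C[CH2:3][Br:5]>>C[S@@+:6](Cc1ccc(Cl)cc1)[CH2:3]C.[Br-:5]`. As drawn, from left to right, this step is a bimolecular alkylation of a sulfide by an alkyl halide to a sulfonium salt.

Reading the left side. S6 is bonded to a methyl group and to a methylene, and that methylene is bonded to a benzene ring with chlorine in the para position. S6 carries no formal charge. In the other molecule C3 is a methylene end, bonded to a methyl group and to Br5, also with no formal charge.

Now the right side. S6 has gone from two carbon neighbours to three: the methyl group, the chlorobenzyl group and the ethyl group. It carries a formal plus charge. Its three carbon groups all differ, and the drawing gives S6 a defined configuration. Br5 stands alone as bromide with a formal minus charge. So two neutral molecules go in and two ions come out.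

C3 stays a methylene on both sides, bonded to the same methyl group. Its other heavy neighbour is what differs: Br5 on the left, S6 on the right. The chlorine and the ring keep their bonds as drawn.

Conventions for everything below: barriers are counted from the complex of the two partners; unless something else is named they are given in electronic energy, in a conductor-like polarizable continuum model of acetonitrile, at B3LYP-D3(BJ)/ma-def2-SVP (with p functions on hydrogen); the geometries were optimised in that medium too. Bond orders are Wiberg bond orders in the IAO basis. Along the path the bonds change in one stage.

Starting from the reactant end, the bonds to watch are S6-C3 and C3-Br5, and in the calculation at 3% of the stretch of the path in which the bonds change the electronic energy at B3LYP-D3(BJ)/ma-def2-SVP (with p functions on hydrogen) in a conductor-like polarizable continuum model of acetonitrile is 6.6 kcal/mol above the complex of the two partners, with S6-C3 at 2.99 Å (bond order 0.04), C3-Br5 at 2.12 Å (0.87).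

Where does the transition state lie? The transition state comes at 50% of the stretch of the path in which the bonds change.

What do S6-C3 and C3-Br5 look like at that point? At 50% of the stretch of the path in which the bonds change the electronic energy at B3LYP-D3(BJ)/ma-def2-SVP (with p functions on hydrogen) in a conductor-like polarizable continuum model of acetonitrile is 17.5 kcal/mol above the complex of the two partners, with S6-C3 at 2.50 Å (bond order 0.39), C3-Br5 at 2.59 Å (0.41).

By bond order, how far along is the transition state? The two forming and breaking bonds have made 49% of their change in bond order at the transition state, on average: by that measure (under 40% early, over 60% late) it is central; where it lies on the way, in per cent of the stretch, is another measure.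

How high is the barrier? The calculation finds a 17.5 kcal/mol barrier in electronic energy above the complex of the two partners at B3LYP-D3(BJ)/ma-def2-SVP (with p functions on hydrogen) in a conductor-like polarizable continuum model of acetonitrile. Right beside it goes a 23.6 kcal/mol barrier in electronic energy above the complex of the two partners at ωB97M-V/def2-TZVP//B3LYP-D3(BJ)/ma-def2-SVP (with p functions on hydrogen) in a conductor-like polarizable continuum model of acetonitrile.

Then look at S6-C3 and C3-Br5 once more: at 97% of the stretch of the path in which the bonds change the electronic energy at B3LYP-D3(BJ)/ma-def2-SVP (with p functions on hydrogen) in a conductor-like polarizable continuum model of acetonitrile is 3.8 kcal/mol above the complex of the two partners, with S6-C3 at 1.97 Å (bond order 0.89), C3-Br5 at 3.03 Å (0.05).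

Careful here: the point at 97% of that stretch is not the path's end: its energy stands 11.2 kcal/mol above the minimum at the product end of the path. The calculation gives a reaction energy in electronic energy between the minima at the two ends of the path at B3LYP-D3(BJ)/ma-def2-SVP (with p functions on hydrogen) in a conductor-like polarizable continuum model of acetonitrile that comes to -7.4 kcal/mol.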